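The bonds to make and to break can be read straight off the drawing: `C[N+:6](=[CH2:8])[N-:1]C(=O)C(F)(F)F.c1cncc([C:3]#[CH:5])c1>>C[N:6]1[CH2:8][C:3](c2cccnc2)=[CH:5][N:1]1C(=O)C(F)(F)F`. The step drawn here, read from left to right, is a 1,3-dipolar cycloaddition of an azomethine imine to an alkyne.

On the left stand two molecules. The first is an open chain built on two nitrogens bonded to each other. N6 carries a methyl group and a double bond to the methylene carbon C8, and it bears the formal positive charge. N1 bears the formal negative charge and carries the trifluoroacetyl group, attached through that group's carbonyl carbon. The second molecule is a pyridine with an ethynyl group on the ring carbon meta to the ring nitrogen. In that alkyne, C3 is the inner carbon, bonded to the pyridine ring, and C5 is the terminal carbon, with its one hydrogen.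

Two bonds form. C8-C3 joins the methylene end of the first molecule to the inner alkyne carbon, and N1-C5 joins the negatively charged nitrogen to the terminal alkyne carbon. On the drawing, nothing comes apart outright. What goes is one bond's worth from each of two multiple bonds: C8-N6 drops to a single bond, and C3-C5, a triple bond on the left, stands as a double bond on the right.

The right side is a single neutral molecule, and it carries a five-membered ring that holds both nitrogens side by side.

Both levels are run on one set of geometries, from B3LYP-D3(BJ)/def2-SVP; each reaction energy is taken between the separate, relaxed molecules of the two sides; all energies are electronic energies in the gas phase. This step's reaction energy is -61.6 kcal/mol at B3LYP-D3(BJ)/def2-SVP and -58.4 kcal/mol at ωB97M-V/def2-TZVP, a shift of +3.2 kcal/mol. Over 448 counted steps of this class, the shift has a median of +1.9 kcal/mol, eight of ten from +0.8 kcal/mol to +3.0 kcal/mol; this step is among those counted and lies over that span. Given a further step of the class, the reaction energy at ωB97M-V/def2-TZVP is estimated as the one at B3LYP-D3(BJ)/def2-SVP plus 1.9 kcal/mol, allowing 1.1 kcal/mol (how far that span reaches from its median); it is the shift's spread that the margin measures: how near either level comes to the true value is another matter; the margin, 1.1 kcal/mol, is more than half of the median's 1.9 kcal/mol: the rule tells which way the reaction energy shifts rather than by how much. For this step the rule yields -61.6 kcal/mol plus 1.9 kcal/mol, that is -59.7 kcal/mol; the value computed at ωB97M-V/def2-TZVP is -58.4 kcal/mol, a gap of 1.3 kcal/mol, outside the margin; taken over unchanged, the value at B3LYP-D3(BJ)/def2-SVP would lie 3.2 kcal/mol from the one at ωB97M-V/def2-TZVP.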